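At the transition state of this step, which forming bond is the shorter?

I write the step out: `Oc1c(ccc2occc12)C(/[CH:9]=[CH:1]/c1ccccc1)=O.C1[CH:4]=[CH:6][CH:3]=[CH:8]1.c1ccccc1Nc1c(c(=O)c1=O)Nc1ccccc1>>c1coc2c1c(O)c(C(=O)[C@@H:9]1[C@@H:8]3C[C@@H:4]([CH:6]=[CH:3]3)[C@H:1]1c1ccccc1)cc2.c1cc(Nc2c(c(=O)c2Nc2ccccc2)=O)ccc1`. In kind, the step is a Diels-Alder reaction of an unsaturated carbonyl compound with a squaramide beside it.

I read the left side first. C9 and C1 are the alkene carbons of the substrate. C9 carries the carbonyl group, and C1 carries a phenyl ring. The carbonyl carbon also bears a fused ring system, with a hydroxyl group next to the point of attachment. In the cyclopentadiene, C4-C6 and C3-C8 are drawn as double bonds, C6-C3 is drawn as a single bond, and a methylene carbon joins C4 and C8. The diphenylsquaramide has a phenyl ring on each nitrogen. It appears unchanged on both sides as drawn.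

Now the right side. C1-C4 forms, and C9-C8 forms. C9-C1 falls to a single bond. C4-C6 and C3-C8 drop to single bonds as well. C6-C3 turns into a double bond.

I have two questions. Do the phenyl-bearing carbon and the carbonyl-bearing carbon stand at one distance from their partners, or at two? And how far have the drawn double bonds changed at the saddle point? The source of both energies and geometries is OrbMol v2, which is a neural network potential. The potential approximates ωB97M-V with def2-TZVPD. A small network trained on like steps at the potential's target DFT level corrected both geometries and energies.

I take the lengths. C9-C8 in the transition structure, 2.33 Å, is longer than C1-C4, 2.13 Å. I set beside them C1-C4 at 1.57 Å at the product end and C9-C8 at 1.58 Å at the end of the path.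

I turn to bond orders, and GFN2-xTB supplied the bond orders, of Wiberg's kind. For the forming bonds, the computed structure shows a C1-C4 bond order of 0.35 at the saddle and a C9-C8 bond order of 0.23. The carbons of the cyclopentadiene give a C4-C6 bond order of 1.44, a C6-C3 bond order of 1.39 and a C3-C8 bond order of 1.49. The alkene of the substrate shows a C9-C1 bond order of 1.40.

Only now do I ask for the height of the step.

The measure is gas-phase electronic energy, from the reactant-side minimum; in that minimum the molecules lie together as one complex.

In the calculation, this step has an activation barrier of 15.9 kcal/mol. Computed for the whole step is a -21.6 kcal/mol reaction energy, between the two end minima, with the products together as one complex. The start is one located arrangement of the partners, in one conformer, which need not be the lowest. The drawing leaves out a hydrogen bond from a hydrogen on nitrogen of the diphenylsquaramide to a carbonyl oxygen (two bonds from C9), present at all three points. The carbonyl group on the alkene lies away from the diene (exo), and the other approach is not told here.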